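`COC(=O)c1ccc(-c2cn[c:8]([N:4]=[N+:5]=[N-:1])[n:3]c2)cc1`

Start with the bonds to make and break: find N3 and N1 in this drawing, `COC(=O)c1ccc(-c2cn[c:8]([N:4]=[N+:5]=[N-:1])[n:3]c2)cc1>>COC(=O)c1ccc(-c2cn[c:8]3[n:4][n:5][n:1][n:3]3c2)cc1`, and ask what joins them. As drawn, from left to right, this step is an azide-tetrazole ring closure.

What do you have on the left? The molecule is a pyrimidine, a six-membered ring with two nitrogens, and N3 is one of them. C8 stands between N3 and the other ring nitrogen, and C8 carries the azide chain. Follow that chain outward from the ring: N4 sits on C8, N5 is in the middle, and N1 is the free end. As drawn, N5 has a formal positive charge and N1 a formal negative charge. The ring carbon across from C8 bears a benzene ring, and the opposite corner of that benzene ring bears a methyl ester group.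

What do you have on the right? The chain has become part of a second ring, and the formal charges are gone. The new bond is N3-N1, and it closes a five-membered ring made of C8, N4, N5, N1 and N3. That ring holds four nitrogens and one carbon, and it shares C8 and N3 with the six-membered ring. N3 now has three neighbours: C8, N1 and its ring carbon.

And which bond has to break? None does: the drawing loses no connection between atoms. C8-N4 gains double-bond character.

Each reaction energy is taken between the reactant and the product, each at its lowest located minimum; the comparison is of electronic energies in the gas phase; the geometries come from B3LYP-D3(BJ)/def2-SVP and stay the same at both levels. This step's reaction energy reads 7.4 kcal/mol at B3LYP/def2-SVP and 6.5 kcal/mol at B3LYP-D3(BJ)/def2-SVP, a shift of -0.9 kcal/mol. Within the class, over 401 counted steps, the shift has a median of -0.8 kcal/mol, eight of ten from -1.2 kcal/mol to -0.3 kcal/mol; among those counted, this step lies inside that span. As to a further step of the class, the class's rule gives that step's reaction energy at B3LYP-D3(BJ)/def2-SVP as the one at B3LYP/def2-SVP less 0.8 kcal/mol; 0.5 kcal/mol is the margin (how far that span reaches from its median); the margin is on the shift between the two levels alone, not on how accurate either level is. On this step: 7.4 kcal/mol less 0.8 kcal/mol gives 6.6 kcal/mol; at B3LYP-D3(BJ)/def2-SVP the calculation gives 6.5 kcal/mol; the two values lie 0.1 kcal/mol apart, inside the margin.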